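What can be read off the drawings comes first. Both reactants, `CO[C:9]1=[C:6](Cl)[CH2:7][O:4][C:3](=O)[CH2:2]1` and `COc1ccccc1[C:9]1=[C:6](Cl)[CH2:7][O:4][C:3](=O)[CH2:2]1`, are six-membered rings that hold an ester group and a carbon-carbon double bond. Chlorine sits on C6, and the one group that differs sits on C9: methoxy in one member, 2-methoxyphenyl in the other. C9 carries the ring double bond to C6 and is also bonded to C2. In the reaction C2-C3 and C7-O4 break, and carbon dioxide leaves. C2-C9, C6-C7 and C3-O4 rise to double bonds, and C9-C6 drops to a single bond. The varied group therefore stands next to C2, an atom that loses a bond, while C9 itself keeps all its neighbours.

What should a group on C9 do to the barrier? The forecaster reasoned that the transition state would carry allyl-cation character across C7, C6 and C9, held against a carboxylate fragment. It reasoned that a methoxy lone pair on C9 would feed that system directly, while the 2-methoxyphenyl group would help only in part, through the arene. The forecaster thought that the methoxy group would also stabilize the reactant as an enol ether, but it judged the effect at the transition state to be the stronger. The forecaster concluded that the methoxy member would have the lower barrier, and it guessed a definite gap.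

The level is ωB97M-V/def2-TZVP//B3LYP-D3(BJ)/def2-SVP in the gas phase and the energies are given in electronic energy, unless something else is named; a barrier is counted from the reactant at its lowest located minimum. As to the order of the pair, the blind forecast that the methoxy member would have the lower barrier holds: the barrier in electronic energy above the reactant at its lowest located minimum at ωB97M-V/def2-TZVP//B3LYP-D3(BJ)/def2-SVP in the gas phase for the methoxy member, 35.8 kcal/mol, is lower than that for the 2-methoxyphenyl member, 46.9 kcal/mol. The blind forecast of 3.0 kcal/mol for the gap by which the methoxy member would lie below the other, both barriers taken in electronic energy above the reactant at its lowest located minimum at ωB97M-V/def2-TZVP//B3LYP-D3(BJ)/def2-SVP in the gas phase, came out 8.1 kcal/mol too small. From one member to the other, the barrier in electronic energy above the reactant at its lowest located minimum at ωB97M-V/def2-TZVP//B3LYP-D3(BJ)/def2-SVP in the gas phase of the 2-methoxyphenyl member lies 11.1 kcal/mol above that of the methoxy member.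

An energy gap names no bond, and what has to be known next is what differs at each transition state, bond by bond. For what follows, bond orders are Wiberg bond orders in the IAO basis, at B3LYP-D3(BJ)/def2-SVP. The varied group stands on C9, and C2 is its neighbour. The bond to ask about next is C2-C3. How long is it at the two saddle points? C2-C3 at the transition state of the methoxy member, 1.68 Å, is shorter than that bond at the transition state of the 2-methoxyphenyl member, 1.73 Å. And what share of its change has it made there? The share of its change in bond order that C2-C3 has made at the transition state of the 2-methoxyphenyl member, 32%, is larger than that at the transition state of the methoxy member, 25%.

The other breaking bond is C7-O4, with C7 two bonds away from C9. What share has this one made? The share of its change in bond order that C7-O4 has made at the transition state of the methoxy member, 70%, and that at the transition state of the 2-methoxyphenyl member, 74%, are about the same. Within each member the two breaking bonds can now be set side by side. C7-O4 is further along than C2-C3 at the transition state of the methoxy member, and at the transition state of the 2-methoxyphenyl member, C7-O4 is further along than C2-C3.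

Where does the saddle point sit on the path? The transition state is central in both members. And where does the step end, once the diene and carbon dioxide have parted? The reaction energy in electronic energy between the separate, relaxed molecules of the two sides at ωB97M-V/def2-TZVP//B3LYP-D3(BJ)/def2-SVP in the gas phase for the methoxy member, -3.0 kcal/mol, is lower than that for the 2-methoxyphenyl member, 3.0 kcal/mol. A sceptic will also ask what the method used for the geometries says on its own. There, the barrier in electronic energy above the reactant at its lowest located minimum at B3LYP-D3(BJ)/def2-SVP in the gas phase for the methoxy member, 32.5 kcal/mol, is lower than that for the 2-methoxyphenyl member, 39.5 kcal/mol.

One length is still open. How long is C7-O4 at the two saddle points? C7-O4 at the transition state of the methoxy member, 2.19 Å, is shorter than that bond at the transition state of the 2-methoxyphenyl member, 2.25 Å. Does the C7-O4 distance at the transition state go along with the barrier in this pair? In this pair the lower barrier in electronic energy above the reactant at its lowest located minimum at ωB97M-V/def2-TZVP//B3LYP-D3(BJ)/def2-SVP in the gas phase goes with the shorter C7-O4 distance at the transition state.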